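At the reactant end of the path, before any bond has started to change, what is there, and what is it to become? Two molecules are present, and the reaction as drawn takes them to one: `C[N:2]=[N+:6]=[N-:3].COC(=O)[C:4](OC(C)=O)=[CH2:1]>>COC(=O)[C@:4]1(OC(C)=O)[N:2](C)[N:6]=[N:3][CH2:1]1`.

As drawn, from left to right, this step is a 1,3-dipolar cycloaddition of an azide to an alkene.

What is the azide? The molecule `C[N:2]=[N+:6]=[N-:3]` is methyl azide, a chain of three nitrogen atoms with a methyl group at one end. N2 carries that methyl group. N6 stands in the middle of the chain and has the formal positive charge. N3 stands at the open end and has the formal negative charge. As drawn, N2 is double bonded to N6, and N6 to N3.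

What is the alkene? In `[CH2:1]=[C:4](OC(C)=O)C(=O)OC` the double bond joins C4 and C1. C1 is a methylene end, with two hydrogens and no other group. C4 bears two groups: a methyl ester group, attached through its carbonyl carbon, and an acetoxy group, attached through oxygen.

Which bonds change? Two bonds form, N2-C4 and N3-C1. No bond breaks as drawn. C4-C1 drops to a single bond, and N2-N6 drops to a single bond. Between N6 and N3 the drawing shows a double bond on both sides of the arrow. The formal charges on N6 and N3 are absent from the product.

Which end of the azide meets which end of the alkene? N2, the nitrogen with the methyl group, is joined to C4, the carbon with the ester and acetoxy groups. N3, which has no group of its own, is joined to the methylene end C1.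

What does the product look like? In `COC(=O)[C@@:4]1(OC(C)=O)[CH2:1][N:3]=[N:6][N:2]1C` a ring runs from C4 through N2, N6, N3 and C1 back to C4. N2 now has three single bonds: to its methyl group, to N6 and to C4. C4 has four different neighbours, namely N2, C1, the ester carbon and the acetoxy oxygen, and it is drawn with a defined configuration. C1 keeps its two hydrogens.

What lies between the two ends? The path crosses one saddle point, where the reacting atoms form a ring of five atoms, with the carbonyl group of the methyl ester turned s-trans to the reacting C4-C1 double bond.

At B3LYP-D3(BJ)/def2-SVP in the gas phase: electronic energies, counted from the complex of the two partners; a bond's progress is the share made of its change in Wiberg bond order between the path's two ends. The step has a barrier of 19.2 kcal/mol and a reaction energy of -23.0 kcal/mol. The saddle point has N2-C4 at 2.15 Å (bond order 0.30) and N3-C1 at 2.07 Å (bond order 0.42).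

At the saddle point the two forming bonds have come 36% of their way on the mean; its class, 434 steps computed alike, has a median of 35%, with eight of ten from 26% to 39%: this step lies inside that span. Up to a reaction energy of -21.0 kcal/mol, their median, these steps make up the more downhill half, with saddle points at a median of 34%; the other half at 37%: in this class the bonds have come less far at the saddle points of the more downhill steps; this step is of the more downhill half. Three classes, computed alike and ordered by their median reaction energies, each with that median and, behind it, the median of how far the bonds have come at its saddle points: a 1,3-dipolar cycloaddition of an azomethine imine to an alkene, 120 steps: -37.5 kcal/mol, 31%; this step's class, 434 steps: -21.0 kcal/mol, 35%; a [1,5]-sigmatropic shift of a silyl group around a cyclopentadiene ring, 152 steps: +1.4 kcal/mol, 51%. Eight of ten or more of the steps of this step's class keep within 9 points of its median; allow for as much on a next step of the class; less far the more downhill that next step is.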